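Start with the groups around the reacting atoms in `CCC(=O)[C:8](=[O:2])[CH:1]=[C:9]=[O:7].C[C:5](C(F)(F)F)=[O:4]>>CCC(=O)[C:8]1=[CH:1][C:9](=[O:7])[O:4][C@:5](C)(C(F)(F)F)[O:2]1`. In `CCC(=O)[C:8](=[O:2])[CH:1]=[C:9]=[O:7]`, C8 carries the carbonyl oxygen O2 and a propanoyl group. C1 is joined to C8 and bears one hydrogen. C9 is double-bonded to C1 and to O7, and C1, C9 and O7 make up the ketene unit. In `C[C:5](=[O:4])C(F)(F)F`, C5 is a ketone carbon: it carries the carbonyl oxygen O4, a methyl group and a trifluoromethyl group.

The step drawn here, read from left to right, is a [4+2] cycloaddition of an alpha-oxoketene with a carbonyl compound to a 1,3-dioxin-4-one.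

Two bonds form between the molecules, and each joins a carbon to an oxygen. O2 of the ketone-bearing end of the ketene partner attaches to the carbonyl carbon of the other molecule, and O2-C5 is a new bond. O4 attaches to the ketene carbon, and C9-O4 is a new bond. O2-C8 drops to a single bond. C5-O4 drops to a single bond. C1-C9 drops to a single bond. C8-C1 rises to a double bond.

The product `CCC(=O)[C:8]1=[CH:1][C:9](=[O:7])[O:4][C@:5](C)(C(F)(F)F)[O:2]1` is one molecule with a six-membered ring that holds two oxygen atoms. The ring runs from C8 to C1, C9, O4, C5 and O2, and O2 closes it back onto C8. O7 sits on C9 as a carbonyl oxygen outside the ring. The propanoyl group stands on C8, at one end of the ring double bond, and the one hydrogen stands on C1 at the other end. C5 now bears four different partners, O2, O4, the methyl group and the trifluoromethyl group, and it is drawn as a stereocentre of one defined handedness.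

Electronic energies in the gas phase are used throughout; by reaction energy is meant the difference between the separate, relaxed molecules of the two sides; the geometries come from B3LYP-D3(BJ)/def2-SVP and stay the same at both levels. For this step the calculation gives a reaction energy of -27.8 kcal/mol at B3LYP-D3(BJ)/def2-SVP and of -18.5 kcal/mol at B3LYP-D3(BJ)/def2-TZVP; the shift is +9.3 kcal/mol. Among the 473 steps counted for this class, the median shift is +7.6 kcal/mol, with eight of ten between +6.4 kcal/mol and +9.2 kcal/mol; among those counted, this step lies over that span. With a further step of this class in hand, add 7.6 kcal/mol to its reaction energy at B3LYP-D3(BJ)/def2-SVP to estimate the one at B3LYP-D3(BJ)/def2-TZVP, usually to within 1.6 kcal/mol, as far as that span reaches from the median; the margin is on the shift between the two levels alone, not on how accurate either level is. Applied to this step, the rule turns -27.8 kcal/mol into -20.2 kcal/mol (plus 7.6 kcal/mol), where B3LYP-D3(BJ)/def2-TZVP gives -18.5 kcal/mol, a gap of 1.7 kcal/mol, outside the margin.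

How often such an estimate holds was counted on some computed cases of the class; for further cases it may hold less often.

On the same geometries the more reliable ωB97M-V/def2-TZVP gives this step a reaction energy of -26.1 kcal/mol.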